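In `F[c:6]1[c:9]([O:13][CH2:1][CH:3]=[CH2:5])[cH:2][cH:11][cH:10][cH:7]1` the benzene ring carries two substituents on neighbouring carbons: an allyloxy group on C9 and a fluorine atom on C6. The other ring neighbour of C9 is C2, which bears a hydrogen atom. Along the chain, O13 is bonded to the methylene carbon C1, C1 to C3, and C3 through a double bond to the methylene end C5. The product as drawn is `F[C@:6]1([CH2:5][CH:3]=[CH2:1])[C:9](=[O:13])[CH:2]=[CH:11][CH:10]=[CH:7]1`. Set beside the reactant, it has C5 bonded to C6, and O13 no longer carries the chain. One bond forms and one breaks: C6-C5 forms, and O13-C1 breaks. In the same step C9-O13 rises to a double bond, C1-C3 rises to a double bond and C3-C5 drops to a single bond. The allyl chain is thus attached through C5, and C1 has become the methylene end of the new carbon-carbon double bond. Within the ring, C6-C9, C7-C6, C9-C2 and C11-C10 each drops to a single bond, while C2-C11 and C10-C7 each rises to a double bond. The ring keeps its six carbons but is drawn as a cyclohexadienone: C9 is a carbonyl carbon, and C6 carries fluorine, C5, C7 and C9 and bears no hydrogen atom. At the saddle point the reacting atoms O13, C1, C3, C5, C6 and C9 form a ring in the shape of a boat. How high does this saddle point lie?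

Energies are electronic, at B3LYP-D3(BJ)/def2-SVP; the barrier is counted from the minimum at the reactant end of the path; each number in a solvent rests on single points at the gas-phase geometries and is set against the gas phase; 0.5 kcal/mol or less counts as about the same. The calculation finds a barrier of 36.4 kcal/mol in the gas phase. The conductor-like model lowers the barrier by 2.7 kcal/mol in acetonitrile and lowers it by 1.5 kcal/mol in toluene. SMD lowers the barrier by 2.3 kcal/mol in acetonitrile and lowers it by 1.1 kcal/mol in toluene. Which of the two continuum models is used, the conductor-like one or SMD, moves the barrier by no more than 0.5 kcal/mol for either solvent. The charges are IAO charges. The labelled atoms are the six ring carbons, the three chain carbons C1, C3 and C5 and the oxygen O13; at them C6-C5 forms, O13-C1 breaks, and C9-O13, the two carbon-carbon bonds of the chain and the six ring bonds change their order. The labelled atoms bear 0.30 e more charge, whatever its sign, at the transition state than at the reactant end of the path. Take 100 steps computed alike whose labelled atoms bear over 0.10 e more charge, signs aside, at the transition state: acetonitrile in the conductor-like model lowers the barrier in 71 of them, leaves it about the same in 20 and raises it in 9; this step is among the 71 with the lower barrier; in SMD acetonitrile lowers this step's barrier.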